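Start with the drawing: `Cl[C:9]#[N+:3][N-:7]c1ccccc1.c1cc([C:1]#[CH:2])co1>>Cl[c:9]1[n:3][n:7](-c2ccccc2)[c:1](-c2ccoc2)[cH:2]1`. On the left, C9 carries a chlorine, N7 carries a phenyl group, and N3 stands between them. In the other partner, C1 carries a furan ring, and its neighbour C2 carries a hydrogen. Which bonds must form? C9-C2 and N7-C1, and these two bonds close a five-membered ring of C9, N3, N7, C1 and C2. In the product, the phenyl group on N7 and the furan ring on C1 stand on neighbouring ring atoms, and the chlorine stays on C9. The step drawn here, read from left to right, is a 1,3-dipolar cycloaddition of a nitrile imine to an alkyne.

Now for your questions. How high is the barrier of this step? In which kind of energy do you quote it? And from which starting point do you count? One saddle point can carry several correct numbers. Before you quote any of them, fix the convention: what follows is electronic energy at ωB97M-V/def2-TZVP on geometries from B3LYP-D3(BJ)/def2-SVP in the gas phase wherever nothing else is named, with each barrier counted from the separated molecules. For this saddle point, the calculation gives a barrier of 3.1 kcal/mol at ωB97M-V/def2-TZVP//B3LYP-D3(BJ)/def2-SVP in the gas phase, in electronic energy, above the separated molecules.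

Let us walk through the kinds of energy, one at a time. What does zero-point energy do to the picture? You arrive at a barrier of 3.5 kcal/mol at ωB97M-V/def2-TZVP//B3LYP-D3(BJ)/def2-SVP in the gas phase, in electronic energy with zero-point energy, above the separated molecules. Enthalpy is next, and there the saddle point stands at a barrier of 3.4 kcal/mol at ωB97M-V/def2-TZVP//B3LYP-D3(BJ)/def2-SVP in the gas phase, in enthalpy, above the separated molecules. And free energy? Here you meet a barrier of 15.8 kcal/mol at ωB97M-V/def2-TZVP//B3LYP-D3(BJ)/def2-SVP in the gas phase, in free energy (harmonic, 1 atm), above the separated molecules. Now treat the low modes differently, and the computed value is a barrier of 17.2 kcal/mol at ωB97M-V/def2-TZVP//B3LYP-D3(BJ)/def2-SVP in the gas phase, in free energy (low modes after Grimme, 1 atm), above the separated molecules. One choice remains open. The standard state of a free energy is the reference pressure or concentration at which each molecule is counted. Switch it, and the harmonic treatment gives a barrier of 14.0 kcal/mol at ωB97M-V/def2-TZVP//B3LYP-D3(BJ)/def2-SVP in the gas phase, in free energy (harmonic, 1 M), above the separated molecules. With the low modes after Grimme, the same switch brings you to a barrier of 15.3 kcal/mol at ωB97M-V/def2-TZVP//B3LYP-D3(BJ)/def2-SVP in the gas phase, in free energy (low modes after Grimme, 1 M), above the separated molecules.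

Now turn to the starting point. Start from the complex, and the calculation yields a barrier of 9.4 kcal/mol at ωB97M-V/def2-TZVP//B3LYP-D3(BJ)/def2-SVP in the gas phase, in electronic energy, above the complex of the two partners. From the same complex, free energy with the low modes after Grimme gives a barrier of 10.3 kcal/mol at ωB97M-V/def2-TZVP//B3LYP-D3(BJ)/def2-SVP in the gas phase, in free energy (low modes after Grimme, 1 atm), above the complex of the two partners. How far apart do the two zeros lie? Counted from the complex of the two partners the barrier in electronic energy at B3LYP-D3(BJ)/def2-SVP in the gas phase is 7.7 kcal/mol higher than counted from the separated molecules. One caution: in a basis of this size each partner borrows the other's basis functions once the two are close, which lowers the complex and the transition state by a few kcal/mol against the separated molecules (basis-set superposition).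

Where does the step lead? The step has a -109.4 kcal/mol reaction energy at ωB97M-V/def2-TZVP//B3LYP-D3(BJ)/def2-SVP in the gas phase, in electronic energy, between the minima at the two ends of the path. The path also shows a -103.6 kcal/mol reaction energy at B3LYP-D3(BJ)/def2-SVP in the gas phase, in electronic energy, between the minima at the two ends of the path.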